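A: Here is the step as drawn: `C[SiH:5](C)[O:6]/[CH:1]=[CH:8]\[C:9](c1ccccc1)=[O:3]>>C[SiH:5](C)[O:3]/[C:9](c1ccccc1)=[CH:8]\[CH:1]=[O:6]`. Si5 carries two methyl groups and a hydrogen, and it is bonded to O6. O6 stands on C1, which bears a hydrogen. C1 is double-bonded to C8, and C8 is joined to C9, which carries the phenyl group and the carbonyl oxygen O3.

B: And what changes on the right-hand side?

A: The silyl group has moved to the other oxygen: O3-Si5 forms and O6-Si5 breaks. C9-C8 rises to a double bond, and so does C1-O6. O3-C9 drops to a single bond, and so does C8-C1. The phenyl group stays on C9.

A: As drawn, from left to right, this step is a 1,5-shift of a silyl group between the two oxygens of a silyl enol ether of a 1,3-dicarbonyl compound.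

B: Where do the structures of the path come from?

A: The saddle point and the minima on both sides were optimised at B3LYP-D3(BJ)/def2-SVP. Every other level in this comparison is a single point on those geometries.

B: Then the questions are these. How high is the barrier for the silyl group to pass between the two oxygens? What is the reaction energy? And how far do these numbers differ from level to level?

A: Unless something else is named, an energy here is an electronic energy at B3LYP-D3(BJ)/def2-SVP in the gas phase, and a barrier is counted from the reactant at its lowest located minimum. The calculation gives a 7.7 kcal/mol barrier in electronic energy above the reactant at its lowest located minimum at B3LYP-D3(BJ)/def2-SVP in the gas phase. The step comes with a 0.7 kcal/mol reaction energy in electronic energy between the separate, relaxed molecules of the two sides at B3LYP-D3(BJ)/def2-SVP in the gas phase.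

B: What about B3LYP/6-31G(d)?

A: The single point there yields a 7.4 kcal/mol barrier in electronic energy above the reactant at its lowest located minimum at B3LYP/6-31G(d)//B3LYP-D3(BJ)/def2-SVP in the gas phase. For the two sides it yields a 1.5 kcal/mol reaction energy in electronic energy between the separate, relaxed molecules of the two sides at B3LYP/6-31G(d)//B3LYP-D3(BJ)/def2-SVP in the gas phase. In electronic energy in the gas phase, the change from B3LYP-D3(BJ)/def2-SVP to B3LYP/6-31G(d)//B3LYP-D3(BJ)/def2-SVP moves the barrier, counted from the reactant at its lowest located minimum, by 0.4 kcal/mol, which counts as about the same.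

B: Now ωB97M-V/def2-TZVP.

A: Its single point comes to a 7.3 kcal/mol barrier in electronic energy above the reactant at its lowest located minimum at ωB97M-V/def2-TZVP//B3LYP-D3(BJ)/def2-SVP in the gas phase. Between the two sides stands a 0.7 kcal/mol reaction energy in electronic energy between the separate, relaxed molecules of the two sides at ωB97M-V/def2-TZVP//B3LYP-D3(BJ)/def2-SVP in the gas phase. In electronic energy in the gas phase, the change from B3LYP-D3(BJ)/def2-SVP to ωB97M-V/def2-TZVP//B3LYP-D3(BJ)/def2-SVP moves the barrier, counted from the reactant at its lowest located minimum, by 0.4 kcal/mol, which counts as about the same.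

B: And ωB97X-D/def2-TZVP?

A: Here the calculation arrives at an 8.7 kcal/mol barrier in electronic energy above the reactant at its lowest located minimum at ωB97X-D/def2-TZVP//B3LYP-D3(BJ)/def2-SVP in the gas phase. The two sides are separated by a 0.6 kcal/mol reaction energy in electronic energy between the separate, relaxed molecules of the two sides at ωB97X-D/def2-TZVP//B3LYP-D3(BJ)/def2-SVP in the gas phase. In electronic energy in the gas phase, the change from B3LYP-D3(BJ)/def2-SVP to ωB97X-D/def2-TZVP//B3LYP-D3(BJ)/def2-SVP moves the barrier, counted from the reactant at its lowest located minimum, by 0.9 kcal/mol, which counts as about the same.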